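Start with what sits on the reacting carbons in the drawing: `Fc1c(F)c(F)c([C@H:1]2[CH:10]=[CH:4][CH2:5][CH:7]=[CH:8]2)c(F)c1F>>Fc1c(F)c(F)c(-[c:1]2[cH:10][cH:4][cH:5][cH:7][cH:8]2)c(F)c1F.[H][H]`. The step drawn here, read from left to right, is a loss of dihydrogen from a cyclohexa-1,4-diene to an arene. The reactant is a six-membered carbon ring, running C1, C10, C4, C5, C7, C8, with its two double bonds at C10-C4 and C7-C8. C1 carries H1 and a pentafluorophenyl group, a benzene ring with fluorine on all five of its free positions, two of those fluorines standing on the carbons that flank the point of attachment. C5, across the ring from C1, is a methylene carbon: it carries H5 and a second hydrogen, and no other group. Each of these two carbons has alkene carbons on both sides, C10 and C8 beside C1, C4 and C7 beside C5. Each of those four alkene carbons carries one hydrogen and no substituent. Two bonds break, H1-C1 and C5-H5. One bond forms, H1-H5, and gives dihydrogen, the second product. The other hydrogen on C5 keeps its place, the fluorinated ring keeps its link to C1, and none of the bonds within that fluorinated ring changes. Around the six-membered ring, C1-C10, C1-C8, C4-C5 and C5-C7 gain double-bond character, while C10-C4 and C7-C8 lose double-bond character. What is new in the main product is a benzene ring made of those six carbons, in which C1 bears only the pentafluorophenyl group and C5 bears one hydrogen. Gas phase, electronic energies, barriers from the reactant at its lowest located minimum; the geometries come from B3LYP-D3(BJ)/def2-SVP. The barrier of this step: 46.3 kcal/mol at B3LYP-D3(BJ)/def2-SVP; 49.8 kcal/mol at ωB97M-V/def2-TZVP; the move, +3.5 kcal/mol. In its class, 73 steps computed alike, the same change comes to +3.6 kcal/mol in the median and to between +3.2 kcal/mol and +4.0 kcal/mol in eight of ten: this step lies inside that span. Add the class's median to a barrier at B3LYP-D3(BJ)/def2-SVP: in eight of ten or more of these steps the sum lay within 0.4 kcal/mol of the barrier at ωB97M-V/def2-TZVP; on a next step of the class allow for as much. Tried on this step: 49.9 kcal/mol expected, 49.8 kcal/mol found at ωB97M-V/def2-TZVP: off by 0.1 kcal/mol, inside the allowance.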